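Five reacting atoms make up the ring at the transition state of this step, `CC[C:6]#[N+:3][O-:5].COC(=O)[C:8]#[C:7]C(F)(F)F>>CC[c:6]1[n:3][o:5][c:7](C(F)(F)F)[c:8]1C(=O)OC`. Walk round that ring: C6, N3, O5, C7, C8 and back to C6. Three of its links are already drawn in the starting molecules, namely C6-N3, N3-O5 and C8-C7; the other two, C6-C8 and O5-C7, are absent from them.

Take the two molecules on the left one at a time. The nitrile oxide `CC[C:6]#[N+:3][O-:5]` has an ethyl group on C6, a triple bond from C6 to N3, and O5 bonded to N3. N3 carries a formal plus charge and O5 a formal minus charge, so the chain C6, N3, O5 has two reactive ends, C6 and O5. The alkyne `COC(=O)[C:8]#[C:7]C(F)(F)F` has a triple bond between C7 and C8, with the trifluoromethyl group on C7 and the methyl ester on C8. Neither alkyne carbon carries a hydrogen, so each has a substituent of its own to keep.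

Now read the right side, the isoxazole `CC[c:6]1[n:3][o:5][c:7](C(F)(F)F)[c:8]1C(=O)OC`. It settles which end goes to which carbon: C6 is bonded to C8, and O5 is bonded to C7. Two bonds form, C6-C8 and O5-C7, and they close a five-membered ring with the atoms in the order O5, N3, C6, C8, C7. The ester-bearing C8 lies between C6 and C7 in that ring. The formal charges on N3 and O5 are gone from the drawn product. Every atom of both starting molecules ends up in the product, and no hydrogen moves. The ethyl, ester and trifluoromethyl groups stay where they were, with no bond inside them changed. All of this happens in the one step drawn above.

Each number in a solvent rests on single points at the gas-phase geometries, in electronic energy at B3LYP-D3(BJ)/def2-SVP, and is set against the gas phase; the barrier is counted from the complex of the two partners; up to 0.5 kcal/mol counts as about the same. The calculation finds a barrier of 12.8 kcal/mol in the gas phase. With the conductor-like model, acetonitrile leaves the barrier unchanged to the tenth of a kcal/mol; toluene leaves it unchanged to the tenth of a kcal/mol: both count as about the same as in the gas phase. With SMD, acetonitrile lowers the barrier by 0.1 kcal/mol; toluene raises it by 0.2 kcal/mol: both count as about the same as in the gas phase. Which of the two continuum models is used, the conductor-like one or SMD, moves the barrier by no more than 0.5 kcal/mol for either solvent. The charges are IAO charges. The labelled atoms are C6, N3 and O5 of the nitrile oxide and C7 and C8 of the alkyne; C6-C8 and O5-C7 are the new bonds, and C6-N3, N3-O5 and C8-C7 are the bonds already there that change in order. Signs aside, the labelled atoms bear about as much charge at the transition state as at the reactant end of the path. Take 100 steps computed alike whose labelled atoms bear about as much charge, signs aside, at the transition state: acetonitrile in the conductor-like model lowers the barrier in 51 of them, leaves it about the same in 33 and raises it in 16; this step is among the 33 with about the same barrier; in SMD acetonitrile leaves this step's barrier about the same.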